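What happens to the bonds of this amino aldehyde when it comes apart into two molecules, and how far is its barrier corrected?

Let us take it patiently and start with the groups in the drawing, `C[C@H:5]([CH:1]=O)[CH2:2][NH2:3]>>C[CH:5]=[CH2:2].O=[CH:1][NH2:3]`: a formyl group stands at one end of the chain and an amino group at the other. The class of this step gathers steps that start from one molecule, drawn from two public data sets and recomputed at one level, in each of which, as here, a carbon-nitrogen bond forms, a carbon-carbon bond breaks, a carbon-nitrogen bond breaks and a carbon-carbon single bond becomes a double bond. In the steps of one class the same bonds change and the same ones share an atom; the members have at most 10 non-hydrogen atoms.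

Now read the reactant along its chain. C5 is a stereocentre: it bears a methyl group and a hydrogen, and it joins the formyl carbon C1 to the methylene carbon C2. C1 carries a double-bonded oxygen and one hydrogen. C2 carries two hydrogens and the nitrogen N3, which has two hydrogens of its own. Between N3 and C1 lie C2 and C5, and these four are the reacting atoms; at the saddle point they form a ring of four atoms. N3-C1 is the new bond, joining the nitrogen to the formyl carbon. C5-C1 breaks and C2-N3 breaks, which leaves two molecules. C5-C2 rises to a double bond, and that unit is propene. C1 now bears N3 beside its oxygen and hydrogen, and that unit is formamide.

Both barriers count from the minimum at the reactant end of the path, at B3LYP-D3(BJ)/def2-SVP, with geometries and harmonic frequencies of that level, as an ideal gas at 298.15 K and 1 atm; in this class one molecule passes through the saddle point. A free energy of activation holds more than the electronic barrier: the changes in zero-point energy and thermal enthalpy, and the entropy change times minus the temperature. -1.2 kcal/mol: that is the correction of this step, whose barrier is 59.5 kcal/mol in electronic energy and 58.3 kcal/mol in free energy. 387 of this class's steps give a median correction of -1.9 kcal/mol; their middle four fifths span -3.4 kcal/mol to -0.8 kcal/mol; the step told here lies inside that range. With only the electronic barrier of a further step in hand: take off 1.9 kcal/mol, keep 1.5 kcal/mol as margin; at least four of five counted steps lay inside. Here: 59.5 kcal/mol less 1.9 kcal/mol leaves 57.6 kcal/mol, against 58.3 kcal/mol computed: 0.7 kcal/mol apart, inside the margin.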